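`CCOc1ccc[c:7]([O:5][C:6](C)=[S:2])c1`

Bonds to sort out: C7-S2 and C7-O5, both at ring carbon C7 of `CCOc1ccc[c:7]([O:5][C:6](C)=[S:2])c1>>CCOc1ccc[c:7]([S:2][C:6](C)=[O:5])c1`. As drawn, from left to right, this step is a 1,3 shift of an aryl group from oxygen to sulfur in O-aryl thiono compounds.

Left side: a benzene ring with two substituents meta to each other, an ethoxy group and O5. O5 is the bridge here, bonded to C7 on one side and to C6 on the other. C6 is a thiocarbonyl carbon: it carries a methyl group and is double-bonded to S2, and S2 has no other partner. The reactant is an aryl ester of thioacetic acid, joined to the ring through oxygen. Right side: the isomeric aryl thioester, joined to the ring through sulfur. S2 is the bridge now, bonded to C7 and C6, while C6 keeps its methyl group and has a double bond to O5, a terminal oxygen. C7-S2 is the new bond, and C7-O5 is lost. Inside the three-atom unit, O5-C6 rises to a double bond and C6-S2 drops to a single bond. C7 is an aromatic carbon, flanked by two ring carbons that each bear a hydrogen, and its one substituent is the bridging atom.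

By reaction energy is meant the difference between the reactant and the product, each at its lowest located minimum; one set of geometries, optimised at B3LYP-D3(BJ)/def2-SVP, serves both levels; the comparison is of electronic energies in the gas phase. This step's reaction energy reads -11.1 kcal/mol at B3LYP-D3(BJ)/def2-SVP and -13.4 kcal/mol at B3LYP-D3(BJ)/def2-TZVP: a shift of -2.3 kcal/mol. Within the class, over 253 counted steps, the shift has a median of -2.4 kcal/mol, eight of ten from -2.9 kcal/mol to -2.2 kcal/mol; this step is among those counted and lies inside that span. For a further step in this class, its reaction energy at B3LYP-D3(BJ)/def2-SVP less 2.4 kcal/mol stands for the one at B3LYP-D3(BJ)/def2-TZVP; 0.5 kcal/mol is the margin, that span's farthest reach from its median; it is the shift's spread that the margin measures: how near either level comes to the true value is another matter. This step by the rule: -11.1 kcal/mol less 2.4 kcal/mol comes to -13.5 kcal/mol; the calculation at B3LYP-D3(BJ)/def2-TZVP has -13.4 kcal/mol, 0.1 kcal/mol away, inside the margin; taken over unchanged, the value at B3LYP-D3(BJ)/def2-SVP would lie 2.3 kcal/mol from the one at B3LYP-D3(BJ)/def2-TZVP.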